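What could the forecaster see? It saw the drawn reaction, `C1COC([C:2](=[O:5])[CH2:7][SiH3:4])O1>>C1COC([C:2]([O:5][SiH3:4])=[CH2:7])O1`, the bonds that change, the level, the medium and the question asked. It saw no number of the calculation: no energy, no length, no bond order. As drawn, from left to right, this step is a 1,3-shift of a silyl group from carbon to oxygen.

Start with the structures. The reactant holds a five-membered ring with two oxygens. That ring hangs on C2, which also carries a double bond to O5 and a single bond to the methylene carbon C7, and C7 carries the silyl group with Si4. In the product Si4 sits on O5. Si4-C7 breaks and Si4-O5 forms, while C2-O5 drops to a single bond and C7-C2 rises to a double bond. What has to be known is what this costs, and where the atoms stand at the top of the climb.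

The forecaster pictured a cyclic transition state through Si4, C7, C2 and O5. It reasoned that silicon would be forced between tetrahedral and trigonal bipyramidal geometry. It thought that a bare silyl group would offer no extra ligands to support that geometry. The forecaster inferred its barrier from those costs. The forecaster reasoned that breaking at carbon and making at oxygen must occur together. It expected the driving force to advance the transition state only modestly, and it concluded that the transition state should be central. It expected the breaking bond to be stretched beyond its starting length, and it expected the forming bond to stay beyond its final length.

How high is the climb? Any answer needs its terms: unless the sentence names something else, read every energy as electronic energy at ωB97M-V/def2-TZVP on geometries from B3LYP-D3(BJ)/def2-SVP in the gas phase and every barrier as measured from the minimum at the reactant end of the path. Level after level on the same structures (the saddle point and the minima on both sides, from B3LYP-D3(BJ)/def2-SVP), the barrier in electronic energy above the minimum at the reactant end of the path in the gas phase reads 34.3 kcal/mol at B3LYP-D3(BJ)/def2-SVP, 33.0 kcal/mol at B3LYP-D3(BJ)/6-31G(d), 36.0 kcal/mol at ωB97X-D/6-311+G(d,p), 35.7 kcal/mol at ωB97X-D/def2-SVP and 29.8 kcal/mol at ωB97M-V/def2-TZVP. The blind forecast of 33.0 kcal/mol for the barrier in electronic energy above the minimum at the reactant end of the path at ωB97M-V/def2-TZVP//B3LYP-D3(BJ)/def2-SVP in the gas phase turned out 3.2 kcal/mol too high.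

Does a surrounding medium move that figure? For the polar case, the barrier, counted from the reactant at its lowest located minimum, moves by 0.2 kcal/mol on the way from the gas phase into the SMD (solvation model based on density) continuum model of acetonitrile, at B3LYP-D3(BJ)/def2-SVP, in electronic energy: the two values count as about the same. For the other medium, the barrier, counted from the reactant at its lowest located minimum, moves by 0.3 kcal/mol on the way from the gas phase into the SMD (solvation model based on density) continuum model of toluene, at B3LYP-D3(BJ)/def2-SVP, in electronic energy: the two values count as about the same. And what lies at the far end of the step? The path closes with a reaction energy that comes to -9.1 kcal/mol between the minima at the two ends of the path, in electronic energy at ωB97M-V/def2-TZVP//B3LYP-D3(BJ)/def2-SVP in the gas phase.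

Now the geometry, beginning with the bond that breaks. The optimised reactant has Si4-C7 measuring 1.90 Å at the reactant end of the path, and the saddle point has Si4-C7 measuring 2.25 Å at the transition state. The forecast of 2.25 Å for Si4-C7 turned out exactly right, which counts as a hit.

What of the bond that forms? The saddle point carries Si4-O5 measuring 1.95 Å, and the path ends with Si4-O5 measuring 1.68 Å at the product end of the path. The blind forecast of 2.02 Å for Si4-O5 at the transition state turned out 0.07 Å too long, which counts as a hit.

Lengths give distances, and the question of how far each bond has changed needs a definition: by bond order is meant the Wiberg bond order in the IAO basis, by charge the IAO charge, at B3LYP-D3(BJ)/def2-SVP. The saddle point holds a bond order of 0.43 for Si4-O5 at the transition state and a bond order of 0.41 for Si4-C7. In the carbon frame stand a bond order of 1.38 for C7-C2 and a bond order of 1.39 for C2-O5.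

Does charge shift on the way up? Silicon pairs 0.64 e on Si4 at the reactant end of the path with 0.76 e on Si4 at the transition state. The oxygen pairs -0.38 e on O5 at the reactant end of the path with -0.49 e on O5 at the transition state. The methylene carbon pairs -0.58 e on C7 at the reactant end of the path with -0.51 e on C7 at the transition state.

How many stages are there, and how far have the bonds come at the top? The path runs in one stage. Si4-O5 has made 54% of its change in bond order at the transition state, and Si4-C7 has made 55% of its change in bond order. Si4-C7 and Si4-O5 are about equally far along at the transition state, and the calculation assigns a synchronicity of 0.99 at the transition state. The blind forecast that the transition state would be central holds: the transition state is central.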